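Start with what sits around the reacting atoms. In `[O:2]=[C:6]=[CH:4][C:1](=[O:8])Oc1ccccc1` the ketene carbon C6 carries O2 and is joined to the methine C4. C4 is joined to C1, which bears the phenoxy group and the carbonyl oxygen O8. In `C[C:3](=[O:5])CF` the carbonyl carbon C3 carries a methyl group and a fluoromethyl group, and O5 is its oxygen. The whole step as drawn: `c1ccc(O[C:1]([CH:4]=[C:6]=[O:2])=[O:8])cc1.C[C:3](CF)=[O:5]>>C[C@@:3]1(CF)[O:8][C:1](Oc2ccccc2)=[CH:4][C:6](=[O:2])[O:5]1`.

Reading the drawing: C6-O5 forms and O8-C3 forms. C3-O5 drops to a single bond, O8-C1 drops to a single bond, C4-C6 drops to a single bond, and C1-C4 rises to a double bond. As drawn, from left to right, this step is a [4+2] cycloaddition of an alpha-oxoketene with a carbonyl compound to a 1,3-dioxin-4-one.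

From these structures one would expect C6 to be strongly electrophilic and open to easy attack by a carbonyl oxygen. The forecaster reasoned that the fluoromethyl group should make O5 a poorer nucleophile. It reasoned that O8, as an ester oxygen, should also be a poorer nucleophile toward C3. The forecaster concluded that these two effects would make the step a bit harder. It expected a clearly exothermic step because two strong carbon-oxygen single bonds should replace the cumulated double bond, and the lost ketone double bond should offset part of that.

Ground rules for everything below: the level is ωB97M-V/def2-TZVP//B3LYP-D3(BJ)/def2-SVP in the gas phase and the energies are given in electronic energy, unless something else is named; a barrier is counted from the separated molecules.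

The saddle point of this step has a barrier in electronic energy above the separated molecules at ωB97M-V/def2-TZVP//B3LYP-D3(BJ)/def2-SVP in the gas phase that comes to 5.0 kcal/mol. The blind forecast of 14.0 kcal/mol for the barrier in electronic energy above the separated molecules at ωB97M-V/def2-TZVP//B3LYP-D3(BJ)/def2-SVP in the gas phase came out 9.0 kcal/mol too high.

Now the other kinds of energy, same saddle point. Next in line stands a barrier in electronic energy with zero-point energy above the separated molecules at ωB97M-V/def2-TZVP//B3LYP-D3(BJ)/def2-SVP in the gas phase that comes to 6.9 kcal/mol. The enthalpy of activation is the enthalpy of the saddle point minus the enthalpy of the starting molecules, with vibrational and thermal energy counted in. That count yields a barrier in enthalpy above the separated molecules at ωB97M-V/def2-TZVP//B3LYP-D3(BJ)/def2-SVP in the gas phase that comes to 6.1 kcal/mol. Moving to free energy, the harmonic treatment yields a barrier in free energy (harmonic, 1 atm) above the separated molecules at ωB97M-V/def2-TZVP//B3LYP-D3(BJ)/def2-SVP in the gas phase that comes to 20.9 kcal/mol. Low modes after Grimme then give a barrier in free energy (low modes after Grimme, 1 atm) above the separated molecules at ωB97M-V/def2-TZVP//B3LYP-D3(BJ)/def2-SVP in the gas phase that comes to 21.4 kcal/mol. The standard state comes last, and the harmonic treatment there yields a barrier in free energy (harmonic, 1 M) above the separated molecules at ωB97M-V/def2-TZVP//B3LYP-D3(BJ)/def2-SVP in the gas phase that comes to 19.0 kcal/mol. Its partner with the Grimme treatment is a barrier in free energy (low modes after Grimme, 1 M) above the separated molecules at ωB97M-V/def2-TZVP//B3LYP-D3(BJ)/def2-SVP in the gas phase that comes to 19.5 kcal/mol.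

All of those count from the separated molecules. The other zero is the complex of the two partners, the minimum at the reactant end of the path. From that zero the saddle point shows a barrier in electronic energy above the complex of the two partners at ωB97M-V/def2-TZVP//B3LYP-D3(BJ)/def2-SVP in the gas phase that comes to 13.4 kcal/mol. The same zero in free energy shows a barrier in free energy (low modes after Grimme, 1 M) above the complex of the two partners at ωB97M-V/def2-TZVP//B3LYP-D3(BJ)/def2-SVP in the gas phase that comes to 16.2 kcal/mol.

Where does the step lead? The step shows a reaction energy in electronic energy between the minima at the two ends of the path at ωB97M-V/def2-TZVP//B3LYP-D3(BJ)/def2-SVP in the gas phase that comes to -9.0 kcal/mol. It also shows a reaction energy in electronic energy between the minima at the two ends of the path at B3LYP-D3(BJ)/def2-SVP in the gas phase that comes to -8.8 kcal/mol. The two sides show a reaction energy in electronic energy between the separate, relaxed molecules of the two sides at ωB97M-V/def2-TZVP//B3LYP-D3(BJ)/def2-SVP in the gas phase that comes to -18.5 kcal/mol. The blind forecast of -18.0 kcal/mol for the reaction energy in electronic energy between the separate, relaxed molecules of the two sides at ωB97M-V/def2-TZVP//B3LYP-D3(BJ)/def2-SVP in the gas phase came out 0.5 kcal/mol too high, which counts as a hit.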